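`C[Si](C)(C)[N:7]=[N+:1]=[N-:3].CO[C:4](C)=[CH2:8]`

Look at the ring in which the bonds change: at the saddle point the reacting atoms N7, N1, N3, C8 and C4 form a ring of five. Let us see where they come from. The silyl azide `C[Si](C)(C)[N:7]=[N+:1]=[N-:3]` brings three nitrogens in a row, with the trimethylsilyl group on N7 and the formal negative charge on N3. The alkene `CO[C:4](C)=[CH2:8]` brings two carbons: C4, which carries the methoxy group and a methyl group, and C8, a plain methylene end. Which bonds have to be made? N7-C4 forms and N3-C8 forms, and that gives you `CO[C@:4]1(C)[N:7]([Si](C)(C)C)[N:1]=[N:3][CH2:8]1`. What happens to the alkene's own double bond? C4-C8 drops to a single bond. In the drawn product N7 is single-bonded to N1, and the double bond that remains lies between N1 and N3.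

Where do the structures come from? The saddle point and the minima on both sides were optimised at B3LYP-D3(BJ)/def2-SVP, and every other level you will hear about is a single point on those structures. Before any energy you need the convention: barriers are counted from the separated molecules; unless something else is named they are given in electronic energy, in the gas phase, at B3LYP-D3(BJ)/def2-SVP.

Now put the questions. How much of the barrier at the geometry's own level is owed to the dispersion term? What does a change to the other level do to the barrier? How high is the barrier at each of the three levels?

Take the shifts to begin with. The dispersion term comes as a separate contribution, and the calculation finds that at B3LYP-D3(BJ)/def2-SVP, in electronic energy, the D3(BJ) dispersion term lowers the barrier, counted from the separated molecules, by 9.8 kcal/mol. Then you change both functional and basis set, and here set against B3LYP-D3(BJ)/def2-SVP, ωB97M-V/def2-TZVP//B3LYP-D3(BJ)/def2-SVP raises the barrier, counted from the separated molecules, by 6.8 kcal/mol, both in electronic energy in the gas phase.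

And the barriers themselves? You can write them down side by side: with the saddle point and the minima on both sides kept as optimised at B3LYP-D3(BJ)/def2-SVP, the barrier in electronic energy above the separated molecules in the gas phase comes to 18.0 kcal/mol at B3LYP-D3(BJ)/def2-SVP, 27.8 kcal/mol at B3LYP/def2-SVP and 24.8 kcal/mol at ωB97M-V/def2-TZVP.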